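`c1cc([C:2]2=[CH:1][CH2:6]O[CH2:5]2)ccn1`

How high is the barrier for taking dihydrogen out of this ring, and how much does the number depend on the level of theory?

Let us start with the bonds. H5-H6 has to form, and H5-C5 and C6-H6 have to break. In the reactant, `[CH:1]1=[C:2](c2ccncc2)[CH2:5]O[CH2:6]1`, the five-membered ring has its oxygen between C5 and C6, each of those two carbons carries one of the hydrogens that leave, and the pyridine ring stands on C2. Three more bonds take part. C5-C2 rises to a double bond, C1-C6 rises to a double bond, and C2-C1 drops to a single bond. What remains is `c1cc(-c2ccoc2)ccn1`, beside a free molecule of dihydrogen. As drawn, from left to right, this step is a loss of dihydrogen from a five-membered ring (a 1,4-elimination across the ring).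

The saddle point and the minima on both sides were optimised at B3LYP-D3(BJ)/def2-SVP, and each other level is a single point on those same geometries. Two questions stand open. What barrier does each level give for this one saddle point? And how far apart do those numbers lie? Unless something else is named, an energy here is an electronic energy at B3LYP-D3(BJ)/def2-SVP in the gas phase, and a barrier is counted from the reactant at its lowest located minimum.

Begin with the level of the geometries themselves, where the calculation finds a barrier in electronic energy above the reactant at its lowest located minimum at B3LYP-D3(BJ)/def2-SVP in the gas phase that comes to 51.2 kcal/mol. The first single point swaps only the basis set and yields a barrier in electronic energy above the reactant at its lowest located minimum at B3LYP-D3(BJ)/6-31G(d)//B3LYP-D3(BJ)/def2-SVP in the gas phase that comes to 54.5 kcal/mol. Keeping that basis set under another functional, the second single point brings a barrier in electronic energy above the reactant at its lowest located minimum at M06-2X/6-31G(d)//B3LYP-D3(BJ)/def2-SVP in the gas phase that comes to 56.2 kcal/mol. Back on the basis set of the geometries, the third has a barrier in electronic energy above the reactant at its lowest located minimum at ωB97X-D/def2-SVP//B3LYP-D3(BJ)/def2-SVP in the gas phase that comes to 54.3 kcal/mol.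

Now the two sides of the step as separate molecules, with the levels in the same sequence. The starting point here is a reaction energy in electronic energy between the separate, relaxed molecules of the two sides at B3LYP-D3(BJ)/def2-SVP in the gas phase that comes to 13.3 kcal/mol. The first single point comes to a reaction energy in electronic energy between the separate, relaxed molecules of the two sides at B3LYP-D3(BJ)/6-31G(d)//B3LYP-D3(BJ)/def2-SVP in the gas phase that comes to 14.9 kcal/mol. Next stands a reaction energy in electronic energy between the separate, relaxed molecules of the two sides at M06-2X/6-31G(d)//B3LYP-D3(BJ)/def2-SVP in the gas phase that comes to 15.7 kcal/mol. The third single point brings a reaction energy in electronic energy between the separate, relaxed molecules of the two sides at ωB97X-D/def2-SVP//B3LYP-D3(BJ)/def2-SVP in the gas phase that comes to 15.7 kcal/mol.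

How far, then, does each single point lie from the level of the geometries for the barrier? Take them in the same sequence once more. For the first, set against B3LYP-D3(BJ)/def2-SVP, B3LYP-D3(BJ)/6-31G(d)//B3LYP-D3(BJ)/def2-SVP raises the barrier, counted from the reactant at its lowest located minimum, by 3.3 kcal/mol, both in electronic energy in the gas phase. For the second, set against B3LYP-D3(BJ)/def2-SVP, M06-2X/6-31G(d)//B3LYP-D3(BJ)/def2-SVP raises the barrier, counted from the reactant at its lowest located minimum, by 5.0 kcal/mol, both in electronic energy in the gas phase. And for the third, set against B3LYP-D3(BJ)/def2-SVP, ωB97X-D/def2-SVP//B3LYP-D3(BJ)/def2-SVP raises the barrier, counted from the reactant at its lowest located minimum, by 3.1 kcal/mol, both in electronic energy in the gas phase.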